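A: Read the groups off the drawing: `Cc1ccc([C:3]2=[CH:4][CH:8]=[CH:2][C@@H:9]2[SiH3:1])cc1>>Cc1ccc([C:3]2=[CH:9][C@@H:2]([SiH3:1])[CH:8]=[CH:4]2)cc1`. The ring is a cyclopentadiene of five carbons, running C9, C3, C4, C8, C2 and back to C9. C9 is its one saturated carbon, and it carries the silyl group and a hydrogen.

B: What stands next to C9?

A: On one side C3, which carries the para-tolyl group; on the other C2, which carries a hydrogen. C4 and C8 each carry a hydrogen as well.

B: And the double bonds of the reactant?

A: C3-C4 and C2-C8 are the double bonds, joined by the single bond C8-C4.

B: Now the right-hand side. Where is the silyl group there?

A: On C2, beside a hydrogen, and C2 is the saturated carbon of that ring. The para-tolyl group stands on C3, as in the reactant. The double bonds of the product are C9-C3 and C8-C4.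

B: So which bonds to silicon change?

A: Two. Si1-C9 breaks and Si1-C2 forms. C2 and C9 are bonded to each other, so the silyl group passes to the adjacent ring carbon.

B: Does a hydrogen change its carbon as well?

A: No. C9 keeps its hydrogen and C2 keeps its hydrogen. The double bonds are rearranged around the ring: C3 is doubly bonded on both sides of the arrow, to C4 in the reactant and to C9 in the product, and C4 is doubly bonded to C3 in the reactant and to C8 in the product.

B: Where does the silyl group stand relative to the para-tolyl group?

A: In the reactant the silyl carbon C9 is bonded to C3, the carbon with the para-tolyl group. In the product the silyl carbon C2 has no bond to C3, and C9 stands between them.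

B: Is there a stereocentre on both sides?

A: One on each side: C9 in the reactant, C2 in the product.

B: No structure was relaxed in a solvent: each number there rests on single points at the gas-phase geometries and is set against the gas phase; energies are electronic, at B3LYP-D3(BJ)/def2-SVP, the barrier counted from the minimum at the reactant end of the path; 0.5 kcal/mol or less counts as about the same.

A: The calculation finds a barrier of 14.9 kcal/mol in the gas phase for the shift of the silyl group from C9 to C2.

B: With the conductor-like model, acetonitrile lowers the barrier by 0.2 kcal/mol; toluene lowers it by 0.1 kcal/mol: both count as about the same as in the gas phase.

A: With SMD, acetonitrile lowers the barrier by 0.3 kcal/mol; toluene lowers it by 0.2 kcal/mol: both count as about the same as in the gas phase.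

B: Which of the two continuum models is used, the conductor-like one or SMD, moves the barrier by no more than 0.5 kcal/mol for either solvent.

A: By charge is meant the IAO charge.

B: The labelled atoms are the silicon atom Si1 and the ring carbons C2, C3, C4, C8 and C9: Si1-C2 forms, Si1-C9 breaks, C9-C3 and C8-C4 each rise to a double bond, and C2-C8 and C4-C3 each drop to a single bond.

A: The labelled atoms bear about as much charge, whatever its sign, at the transition state as at the reactant end of the path.

B: Of every 100 steps computed alike whose labelled atoms bear about as much charge, signs aside, at the transition state, acetonitrile in the conductor-like model lowers the barrier in 48, leaves it about the same in 35 and raises it in 17: this step is one of the 35 with about the same barrier; in SMD acetonitrile leaves this step's barrier about the same.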